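`CC(C)/[CH:3]=[S+:6]/[O-:1].Fc1cccc([CH:2]=[CH2:7])c1>>CC(C)[C@@H:3]1[S:6][O:1][CH2:7][C@H:2]1c1cccc(F)c1`

`CC(C)/[CH:3]=[S+:6]/[O-:1].C1CC([CH:2]=[CH2:7])C1>>CC(C)[C@H:3]1[S:6][O:1][CH2:7][C@@H:2]1C1CCC1`

One class holds both reactions shown: taken from left to right as drawn, either one is a 1,3-dipolar cycloaddition of a sulfine (a thiocarbonyl oxide) to an alkene.

One group separates the two reactions: C2 bears a 3-fluorophenyl group in the 3-fluorophenyl member and a cyclobutyl group in the cyclobutyl member. On the left-hand side of each stand two molecules. One is the sulfine, in which C3 carries an isopropyl group and a hydrogen and is doubly bonded to S6, with S6 positively charged and bonded to the negatively charged O1. The other is an alkene, with C2 doubly bonded to the methylene end C7. On the right-hand side of each stands one molecule, a neutral five-membered ring running C3, S6, O1, C7, C2 and back to C3. The right-hand side has two bonds that the left-hand side lacks: C3-C2 forms and O1-C7 forms. As drawn, C3-S6 drops to a single bond, C2-C7 drops to a single bond, and the formal charges on S6 and O1 are gone. The changed group sits on C2 on both sides, directly on an atom whose bonds change: on the left at an alkene carbon, on the right at a ring carbon between C3 and C7. In the 3-fluorophenyl member the fluorine lies further off, on the six-membered ring of the group, at position three counted from the carbon bonded to C2.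

Neither the kind of energy nor the medium changes: each number is an electronic reaction energy in the gas phase; both reaction energies are defined alike: the difference between the separate, relaxed molecules of the two sides, with the left-hand side subtracted; the four numbers rest on the structures optimised at B3LYP-D3(BJ)/def2-SVP; reaction energies are ranked with their signs, the more negative being the lower, and not ranked at 1.0 kcal/mol or less apart.

At B3LYP-D3(BJ)/def2-SVP, -42.3 kcal/mol is computed as the reaction energy of the 3-fluorophenyl member, -45.0 kcal/mol as that of the cyclobutyl member, so that the cyclobutyl member lies 2.7 kcal/mol lower.

At ωB97M-V/def2-TZVP the 3-fluorophenyl member shows a reaction energy of -33.6 kcal/mol, the cyclobutyl member one of -36.3 kcal/mol, so that the cyclobutyl member lies 2.7 kcal/mol lower.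

The difference, the cyclobutyl member's reaction energy less the 3-fluorophenyl member's, is itself a reaction energy: that of a formal exchange, the cyclobutyl member's reaction run forwards and the 3-fluorophenyl member's run backwards.

The 3-fluorophenyl member's reaction energy shifts by +8.7 kcal/mol between B3LYP-D3(BJ)/def2-SVP and ωB97M-V/def2-TZVP; the cyclobutyl member's shifts by +8.7 kcal/mol: the difference stays at -2.7 kcal/mol, the same to the tenth.

From 376 reactions of this class 480 pairs were formed and counted: 0.8 kcal/mol is the median size of a difference's change, 8.2 kcal/mol that of a reaction energy's shift; in eight pairs out of ten the change is 1.7 kcal/mol or less; of 374 pairs with a lower member at B3LYP-D3(BJ)/def2-SVP, that member is still the lower at ωB97M-V/def2-TZVP in 318, the other one in 3, and the call is too close in 53; this pair is part of that count.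

If a further pair from the class is to be judged, the difference at B3LYP-D3(BJ)/def2-SVP serves as the estimate at ωB97M-V/def2-TZVP, to within 1.7 kcal/mol eight times out of ten; of the 374 ranked pairs the ranking survives in 318; one reaction energy alone shifts by 8.2 kcal/mol in the median, at least double the 0.8 kcal/mol of a difference; the counts compare one setting with the other and give no verdict on either level.

In this pair the difference is the same to the tenth at both settings, within the rule's 1.7 kcal/mol; at B3LYP-D3(BJ)/def2-SVP as at ωB97M-V/def2-TZVP, the lower reaction energy belongs to the cyclobutyl member.

How often such an estimate holds was counted on some computed cases of the class; for further cases it may hold less often.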